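I start with the drawing: `COC(=O)C[C:3]#[N+:6][S-:7].COC[CH:9]=[CH2:8]>>COC[C@H:9]1[C:3](CC(=O)OC)=[N:6][S:7][CH2:8]1`.

On the left, C3 carries a methylene group, and that methylene carries the methyl ester. One carbon stands between C3 and the ester carbonyl carbon. C3 is triply bonded to N6. N6 bears the formal plus charge and is bonded to S7. S7 bears the formal minus charge and is terminal. In the other partner, C9 carries one hydrogen and a methoxymethyl group. One carbon stands between C9 and the ether oxygen. C8 is the methylene end, doubly bonded to C9.

Now the right-hand side. C3 is bonded to C9. S7 is bonded to C8. C3-C9 forms and S7-C8 forms, so two bonds form. C9-C8 drops to a single bond. C3 and N6 are drawn with a double bond on this side. The formal charges are gone from the drawing. The ring in the product has five members. C9 now holds four different groups: a hydrogen, the methoxymethyl group, C3 and C8. The methylene arm with the ester stays on C3. The ester and the ether are drawn alike on both sides.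

The step drawn here, read from left to right, is a 1,3-dipolar cycloaddition of a nitrile sulfide to an alkene.

That much I can read off. What the drawing leaves open is how the energy runs along the path and how the bonds stand on the way. For that I need the calculation, and I fix its terms. Here, what follows is electronic energy at B3LYP-D3(BJ)/def2-SVP in the gas phase wherever nothing else is named, with each barrier counted from the complex of the two partners. Also, the bond orders are of Wiberg's kind, in the IAO basis. The path runs in one stage.

I fix on C3-C9 and S7-C8. 2% into the stretch of the path in which the bonds change, the electronic energy at B3LYP-D3(BJ)/def2-SVP in the gas phase stands at 5.2 kcal/mol above the complex of the two partners; C3-C9 is 2.71 Å long (bond order 0.04), S7-C8 is 2.95 Å long (0.07).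

Where does the transition state lie? The transition state comes at 37% of the stretch of the path in which the bonds change.

How high is the barrier? The calculation gives a barrier of 11.4 kcal/mol in electronic energy above the complex of the two partners at B3LYP-D3(BJ)/def2-SVP in the gas phase. Right beside it stands a barrier of 14.6 kcal/mol in electronic energy above the complex of the two partners at ωB97M-V/def2-TZVP//B3LYP-D3(BJ)/def2-SVP in the gas phase.

How much of their change have the two forming bonds made at that point? The two forming bonds have made 29% of their change in bond order at the transition state, on average: by that measure (under 40% early, over 60% late) it is early; where it lies on the way, in per cent of the stretch, is another measure.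

Back to C3-C9 and S7-C8. 75% into the stretch of the path in which the bonds change, the electronic energy at B3LYP-D3(BJ)/def2-SVP in the gas phase stands at 7.4 kcal/mol below the complex of the two partners; C3-C9 is 1.75 Å long (bond order 0.82), S7-C8 is 2.38 Å long (0.74).

At 75% of that stretch the path is not yet at its end: the energy there lies 29.1 kcal/mol above the minimum at the product end of the path. The calculation puts the whole step at a reaction energy of -36.5 kcal/mol in electronic energy between the minima at the two ends of the path at B3LYP-D3(BJ)/def2-SVP in the gas phase. On the same geometries the more reliable ωB97M-V/def2-TZVP gives this step a reaction energy of -44.5 kcal/mol.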